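A forecaster shown only the two structures would look first to the polarized carbon-oxygen double bond of the aldehyde. The step as drawn is `c1ccc([C:4]2=[CH:8][CH:7]=[CH:6]C2)cc1.FC[CH:3]=[O:9]>>FC[C@H:3]1[C@@H:6]2C[C@@:4](c3ccccc3)([CH:8]=[CH:7]2)[O:9]1`. The step drawn here, read from left to right, is a hetero-Diels-Alder reaction of a diene with a heterodienophile. Here partner A is `[CH:7]1=[CH:6]C[C:4](c2ccccc2)=[CH:8]1`, which bears C4, C6, C7 and C8, and partner B is `[O:9]=[CH:3]CF`, which bears C3 and O9.

The drawing can be read directly. The five-membered ring of partner A holds the double bonds C4-C8 and C6-C7, and a methylene carbon joins C4 to C6. The phenyl group stands on C4, and C6 carries a hydrogen. In partner B the fluoromethyl group stands on C3, the carbon that is double-bonded to O9. On the product side C6-C3 and C4-O9 are new bonds, C3-O9 has dropped to a single bond, and C7-C8 has risen to a double bond. C4-C8 and C6-C7 have dropped to single bonds, and the methylene carbon remains as a bridge between C4 and C6.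

The forecaster reasoned that C3 would be the electrophilic end of the carbonyl and O9 its nucleophilic end. C6 should be the nucleophilic end of the diene, and the phenyl group should stabilize whatever positive character would build on C4 as the diene gave up electron density. The forecaster concluded that C6-C3 would be well advanced at the transition state and that C4-O9 would lag considerably. The forecaster expected the length of C4-O9 to stay clearly greater than that of C6-C3. The forecaster judged that one bond fairly advanced and the other barely begun would make a central transition state.

For the energy, the forecaster reasoned that an uncatalyzed addition of an aldehyde to a cyclic diene would not be fast. The forecaster mistakenly argued that the lost carbon-oxygen pi bond would be repaid only by the strong new carbon-carbon bond, though the step also forms the sigma bond C4-O9. The fluoromethyl group should ease the step a little compared with an unactivated aldehyde. The forecaster inferred its figure for the barrier from these thoughts.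

Now the calculation. It locates a saddle point with a single imaginary frequency of 447i cm-1. The reacting atoms there form a ring of six atoms, and the shape is endo. The optimised structure has C6-C3 at 1.89 Å at the transition state. The forecast of 2.02 Å for C6-C3 turned out 0.13 Å too long, which counts as a hit. The other forming bond stands with C4-O9 at 2.18 Å. The forecast of 2.45 Å for C4-O9 turned out 0.27 Å too long. For comparison, the path ends with C6-C3 at 1.56 Å at the product end of the path and C4-O9 at 1.47 Å.

Lengths are one measure of how far the bonds have come, and bond orders are another. For these, the charges are IAO charges and the bond orders are of Wiberg's kind, in the IAO basis, at B3LYP-D3(BJ)/def2-SVP. The two forming bonds show C6-C3 with a bond order of 0.54 at the transition state and C4-O9 with a bond order of 0.27. Within the ring of partner A the computed structure has C7-C8 with a bond order of 1.48, C6-C7 with a bond order of 1.29 and C8-C4 with a bond order of 1.36. The carbonyl of partner B has C3-O9 with a bond order of 1.39. Measured along the whole path, C6-C3 stands at 57% of its change in bond order, and C4-O9 stands at 29% of its change in bond order. On average the two forming bonds stand at 43% of their change in bond order. The saddle point has a synchronicity of 0.68 at the transition state. The blind forecast that the transition state would be central holds: the saddle point is central. C6-C3 is further along than C4-O9 at the transition state, and along the path C6-C3 changes before C4-O9. Along the path the bonds change in one stage. In the motion across the saddle point, of the stretching of the two forming bonds in the imaginary mode, C6-C3 makes up 77%.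

The electrons have also shifted between the molecules: partner A has given up 0.31 e of charge at the transition state, and partner B has taken up 0.31 e of charge at the transition state. Partner B carries a charge of 0.26 e on C3 at the reactant end of the path and then a charge of 0.14 e on C3 at the transition state. Its oxygen end has a charge of -0.38 e on O9 at the reactant end of the path and then a charge of -0.50 e on O9 at the transition state. Partner A has a charge of -0.01 e on C4 at the reactant end of the path and then a charge of 0.14 e on C4 at the transition state.

With the geometry and the charges in hand, the energies come next. What follows is enthalpy at ωB97M-V/def2-TZVP on geometries from B3LYP-D3(BJ)/def2-SVP in the gas phase, with each barrier counted from the separated molecules, wherever nothing else is named. In the balance of distortion and interaction, the 20.9 kcal/mol of electronic energy to distort partner A, the 17.1 kcal/mol of electronic energy to distort partner B and the electronic interaction energy of -26.7 kcal/mol between them add up to the barrier of 11.3 kcal/mol in electronic energy above the separated molecules at B3LYP-D3(BJ)/def2-SVP in the gas phase. The electronic distortion energy of partner B at B3LYP-D3(BJ)/def2-SVP in the gas phase, 17.1 kcal/mol, is smaller than that of partner A, 20.9 kcal/mol. The step as a whole has a reaction energy of -10.7 kcal/mol at ωB97M-V/def2-TZVP//B3LYP-D3(BJ)/def2-SVP in the gas phase, in enthalpy, between the separate, relaxed molecules of the two sides. The height that the step must clear is a 16.1 kcal/mol barrier at ωB97M-V/def2-TZVP//B3LYP-D3(BJ)/def2-SVP in the gas phase, in enthalpy, above the separated molecules. The blind forecast of 23.0 kcal/mol for the barrier in enthalpy above the separated molecules at ωB97M-V/def2-TZVP//B3LYP-D3(BJ)/def2-SVP in the gas phase turned out 6.9 kcal/mol too high.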